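The question: how high is the barrier of the step `Brc1ccc([C:1]2=[CH:3][C@H:2]([SiH3:4])[CH:6]=[CH:9]2)cc1>>Brc1ccc([C:1]2=[CH:9][C@@H:6]([SiH3:4])[CH:2]=[CH:3]2)cc1`, and how does that number depend on the kind of energy, the level and the medium? The silyl group sits on C2, which also carries one hydrogen and is bonded to C3 and C6. The bromophenyl group sits on C1, which is bonded to C3 and C9. The ring has five carbon atoms. Comparing the drawn sides, Si4-C2 breaks and Si4-C6 forms. C2-C3 rises to a double bond, C9-C1 rises to a double bond, C6-C9 drops to a single bond and C1-C3 drops to a single bond. The step drawn here, read from left to right, is a [1,5]-sigmatropic shift of a silyl group around a cyclopentadiene ring.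

The forecaster reasoned that silicon's empty orbitals and its long polarizable bond to carbon would make this shift easy. One would expect a barrier in the range typical of silicon migrations. For the two isomers, the forecaster reasoned that the arrangement of diene and aryl group would be essentially the same. It expected them to be nearly equal in energy, with the product slightly below the reactant, in the mistaken belief that the silyl group moved away from the aryl-bearing carbon; in fact C2 and C6 are equally far from C1, and the isomers are mirror images.

Barriers are counted from the reactant at its lowest located minimum; unless something else is named they are given in electronic energy, in the gas phase, at ωB97M-V/def2-TZVP//B3LYP-D3(BJ)/def2-SVP. On that footing the calculation gives a barrier of 12.8 kcal/mol in electronic energy above the reactant at its lowest located minimum at ωB97M-V/def2-TZVP//B3LYP-D3(BJ)/def2-SVP in the gas phase. The blind forecast of 15.0 kcal/mol for the barrier in electronic energy above the reactant at its lowest located minimum at ωB97M-V/def2-TZVP//B3LYP-D3(BJ)/def2-SVP in the gas phase was 2.2 kcal/mol too high.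

Zero-point energy is the vibrational energy that a molecule keeps even in its lowest vibrational state. Counting it in, the step has a barrier of 12.6 kcal/mol in electronic energy with zero-point energy above the reactant at its lowest located minimum at ωB97M-V/def2-TZVP//B3LYP-D3(BJ)/def2-SVP in the gas phase. The next kind of energy brings a barrier of 12.2 kcal/mol in enthalpy above the reactant at its lowest located minimum at ωB97M-V/def2-TZVP//B3LYP-D3(BJ)/def2-SVP in the gas phase. The harmonic treatment then yields a barrier of 13.3 kcal/mol in free energy (harmonic, 1 atm) above the reactant at its lowest located minimum at ωB97M-V/def2-TZVP//B3LYP-D3(BJ)/def2-SVP in the gas phase. With the low modes treated after Grimme, the step has a barrier of 13.1 kcal/mol in free energy (low modes after Grimme, 1 atm) above the reactant at its lowest located minimum at ωB97M-V/def2-TZVP//B3LYP-D3(BJ)/def2-SVP in the gas phase. The other standard state brings a barrier of 13.3 kcal/mol in free energy (harmonic, 1 M) above the reactant at its lowest located minimum at ωB97M-V/def2-TZVP//B3LYP-D3(BJ)/def2-SVP in the gas phase. For the Grimme treatment it brings a barrier of 13.1 kcal/mol in free energy (low modes after Grimme, 1 M) above the reactant at its lowest located minimum at ωB97M-V/def2-TZVP//B3LYP-D3(BJ)/def2-SVP in the gas phase.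

Now the level of theory. With the saddle point and the minima on both sides kept as optimised at B3LYP-D3(BJ)/def2-SVP, the barrier in electronic energy above the reactant at its lowest located minimum in the gas phase comes to 14.3 kcal/mol at B3LYP-D3(BJ)/def2-SVP, 14.4 kcal/mol at B3LYP-D3(BJ)/6-31G(d), 14.2 kcal/mol at B3LYP-D3(BJ)/def2-TZVP, 11.7 kcal/mol at M06-2X/def2-TZVP and 12.8 kcal/mol at ωB97M-V/def2-TZVP. Set against the level of the geometries, in electronic energy in the gas phase, the change from B3LYP-D3(BJ)/def2-SVP to B3LYP-D3(BJ)/6-31G(d)//B3LYP-D3(BJ)/def2-SVP moves the barrier, counted from the reactant at its lowest located minimum, by 0.0 kcal/mol, which counts as about the same. Likewise, in electronic energy in the gas phase, the change from B3LYP-D3(BJ)/def2-SVP to B3LYP-D3(BJ)/def2-TZVP//B3LYP-D3(BJ)/def2-SVP moves the barrier, counted from the reactant at its lowest located minimum, by 0.1 kcal/mol, which counts as about the same. For the third comparison, in electronic energy in the gas phase, the change from B3LYP-D3(BJ)/def2-SVP to M06-2X/def2-TZVP//B3LYP-D3(BJ)/def2-SVP lowers the barrier, counted from the reactant at its lowest located minimum, by 2.6 kcal/mol.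

Solvent models come last. First, going from the gas phase to a conductor-like polarizable continuum model of acetonitrile at B3LYP-D3(BJ)/def2-SVP, in electronic energy, moves the barrier, counted from the reactant at its lowest located minimum, by 0.3 kcal/mol, which counts as about the same. Similarly, going from the gas phase to the SMD (solvation model based on density) continuum model of acetonitrile at B3LYP-D3(BJ)/def2-SVP, in electronic energy, moves the barrier, counted from the reactant at its lowest located minimum, by 0.3 kcal/mol, which counts as about the same. In the second solvent, going from the gas phase to a conductor-like polarizable continuum model of toluene at B3LYP-D3(BJ)/def2-SVP, in electronic energy, moves the barrier, counted from the reactant at its lowest located minimum, by 0.2 kcal/mol, which counts as about the same. With the other model, going from the gas phase to the SMD (solvation model based on density) continuum model of toluene at B3LYP-D3(BJ)/def2-SVP, in electronic energy, moves the barrier, counted from the reactant at its lowest located minimum, by 0.1 kcal/mol, which counts as about the same.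

The step ends with a reaction energy of -0.1 kcal/mol in electronic energy between the minima at the two ends of the path at B3LYP-D3(BJ)/def2-SVP in the gas phase. The calculation also has a reaction energy of -0.1 kcal/mol in electronic energy between the minima at the two ends of the path at ωB97M-V/def2-TZVP//B3LYP-D3(BJ)/def2-SVP in the gas phase. The isomers show a reaction energy of 0.0 kcal/mol in electronic energy between the separate, relaxed molecules of the two sides at ωB97M-V/def2-TZVP//B3LYP-D3(BJ)/def2-SVP in the gas phase. As for the balance of the two isomers, the blind forecast of -1.0 kcal/mol for the reaction energy in electronic energy between the separate, relaxed molecules of the two sides at ωB97M-V/def2-TZVP//B3LYP-D3(BJ)/def2-SVP in the gas phase was 1.0 kcal/mol too low, which counts as a hit.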